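`C[C:4]1=[C:6](F)[CH2:9][N:5]=[N:7][CH2:8]1>>C[C:4]([C:6](F)=[CH2:9])=[CH2:8].[N:5]#[N:7]`

`C[C:4]1=[C:6](c2ncco2)[CH2:9][N:5]=[N:7][CH2:8]1>>C[C:4]([C:6](c1ncco1)=[CH2:9])=[CH2:8].[N:5]#[N:7]`

Each of the two reactions drawn here, read from left to right, is a retro-Diels-Alder loss of dinitrogen from a 3,6-dihydropyridazine to a diene.

The fluoro member and the oxazol-2-yl member share one skeleton: a six-membered ring of four carbons and two nitrogens, running C4, C6, C9, N5, N7, C8 and back to C4. The ring holds a carbon-carbon double bond between C4 and C6 and a nitrogen-nitrogen double bond between N5 and N7; C8 and C9 are methylene carbons, and C4 carries a methyl group. In both members two bonds break, C9-N5 and C8-N7, and the ring opens at these two places. N5 and N7 leave as dinitrogen, joined by a triple bond. In the carbon chain that remains, C9-C6 rises to a double bond, C4-C8 rises to a double bond, and C6-C4 drops to a single bond. The carbon product is a diene with C8, C4, C6 and C9 in a row, methylene ends at C8 and C9, and the methyl group on C4. The one group that differs sits on C6: a fluorine atom in the fluoro member, an oxazol-2-yl group in the oxazol-2-yl member. C6 belongs to neither breaking bond; it is directly bonded to C9, which loses its bond to N5, and the group stays on C6 in the diene.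

The geometries come from B3LYP-D3(BJ)/def2-SVP for both levels; gaps of 1.0 kcal/mol or less are left uncalled; both members' barriers are counted from the reactant at its lowest located minimum; the numbers compared are electronic energies in the gas phase. The barriers at B3LYP-D3(BJ)/def2-SVP are 10.7 kcal/mol for the fluoro member and 11.8 kcal/mol for the oxazol-2-yl member: the fluoro member has the lower one, by 1.1 kcal/mol. At B3LYP-D3(BJ)/def2-TZVP, the fluoro member has a barrier of 9.0 kcal/mol and the oxazol-2-yl member one of 10.0 kcal/mol; with 1.0 kcal/mol between the two, the barriers are too close to call. Between B3LYP-D3(BJ)/def2-SVP and B3LYP-D3(BJ)/def2-TZVP the two barriers move by -1.7 kcal/mol (the fluoro member) and -1.8 kcal/mol (the oxazol-2-yl member); the gap, the oxazol-2-yl member's barrier less the fluoro member's, goes from +1.1 kcal/mol to +1.0 kcal/mol: a move of 0.1 kcal/mol. Taking the counted pairs of the class together, 315 pairs of 253 reactions, the same change of level moves a barrier by 1.6 kcal/mol in the median and a pair's gap by 0.3 kcal/mol, sizes without sign; eight of ten gaps move by 0.7 kcal/mol or less; counted over the 144 pairs whose gap is called at B3LYP-D3(BJ)/def2-SVP: the same order at B3LYP-D3(BJ)/def2-TZVP in 123, the other order in none, too close to call in 21; this pair is among those counted. With a further pair of the class in view, take the gap at B3LYP-D3(BJ)/def2-SVP as the estimate of the gap at B3LYP-D3(BJ)/def2-TZVP, usually to within 0.7 kcal/mol; a barrier by itself moves by 1.6 kcal/mol in the median, at least twice as far as a gap (0.3 kcal/mol); what is counted is how the change of level carries through a pair, not the error of either level. This pair's own move of the gap, 0.1 kcal/mol, lies within the 0.7 kcal/mol of eight in ten; the fluoro member has the lower barrier at B3LYP-D3(BJ)/def2-SVP; at B3LYP-D3(BJ)/def2-TZVP the two are too close to call.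

How often such an estimate holds was counted on some computed cases of the class; for further cases it may hold less often.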